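`C/[N:9]=[C:1](\N)[O:8][CH:6]=O`

Which bonds have to be made and broken among C6, N9, O8 and C1? You read them off the drawn reaction, `C/[N:9]=[C:1](\N)[O:8][CH:6]=O>>C[N:9]([CH:6]=O)[C:1](N)=[O:8]`. Sorted by what happens to the bonds, this step stands with steps that start from one molecule, from two public data sets, recomputed at one level, in which likewise a carbon-nitrogen bond forms, a carbon-oxygen bond breaks, a carbon-oxygen single bond becomes a double bond and a carbon-nitrogen double bond becomes a single bond. The class takes in which changing bonds share an atom and leaves out all else in a structure; in size the members go up to 9 non-hydrogen atoms.

What do you have on the left? The molecule is an isourea whose oxygen carries a formyl group. C1 is its centre: it bears an amino group, a double bond to N9 and a single bond to O8. N9 bears a methyl group. O8 links C1 to C6, and C6 is the formyl carbon, with one hydrogen and a doubly bonded oxygen that has no label.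

What has to happen at C6? C6-N9 forms and C6-O8 breaks. And at C1? C1-O8 rises to a double bond and C1-N9 drops to a single bond. Where do you find these changes at the saddle point? There the reacting atoms form a ring of four atoms, running C1, O8, C6, N9.

What is new on the right? N9 bears the formyl group, and O8 is a carbonyl oxygen on C1. You have a urea with a formyl group on one of its nitrogens, an isomer of the molecule you started from.

Measured from the minimum at the reactant end of the path, the two barriers share one level, B3LYP-D3(BJ)/def2-SVP, which also gave geometries and harmonic frequencies; the gas counts as ideal, 1 atm, 298.15 K; in this class one molecule passes through the saddle point. To the electronic barrier are added the changes in zero-point energy and thermal enthalpy and the entropy term, which is minus the temperature times the change in entropy. For this step the calculation gives 19.1 kcal/mol in electronic energy and 18.7 kcal/mol in free energy: its correction is -0.4 kcal/mol. 46 of this class's steps give a median correction of -1.9 kcal/mol; their middle four fifths span -3.6 kcal/mol to -0.4 kcal/mol; the step told here lies at the upper end of that range. With only the electronic barrier of a further step in hand: take off 1.9 kcal/mol, keep 1.7 kcal/mol as margin; at least four of five counted steps lay inside. For this step the median correction gives 17.2 kcal/mol, the computed barrier 18.7 kcal/mol: a gap of 1.5 kcal/mol, inside the margin.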